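Notes to self on one swapped group. Start with what is drawn: `C[N+:1](=[CH2:6])[CH2-:5].Clc1ccc([C:3]#[CH:9])cc1>>C[N:1]1[CH2:6][CH:9]=[C:3](c2ccc(Cl)cc2)[CH2:5]1`. In `[CH2:6]=[N+:1]([CH2-:5])C` the nitrogen N1 carries a methyl group and has C5 and C6 as its two other neighbours. In `[CH:9]#[C:3]c1ccc(Cl)cc1` the triple bond runs between C3 and C9, C9 carries a hydrogen, and the 4-chlorophenyl ring sits straight on C3. Two bonds form, C6-C9 and C5-C3, and the five-membered ring of `C[N:1]1[CH2:6][CH:9]=[C:3](c2ccc(Cl)cc2)[CH2:5]1` closes through N1. The other reaction of the pair: `C[N+:1](=[CH2:6])[CH2-:5].N#CC[C:3]#[CH:9]>>C[N:1]1[CH2:6][CH:9]=[C:3](CC#N)[CH2:5]1`. Everything stays the same except the group on C3, which is now cyanomethyl, as in `[CH:9]#[C:3]CC#N`, with a methylene between the cyano group and C3. So the change sits directly on an atom that gains a bond, and next to C9, the other alkyne carbon that gains one.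

The forecaster reasoned that the 4-chlorophenyl ring would be conjugated with the triple bond and would lower its empty orbital. It expected the ring to spread the bond reorganization at C3 and C9 over its pi system in the transition state. The forecaster judged that the cyanomethyl group would act only inductively through one saturated carbon. To the forecaster this alkyne would be the poorer partner for a strongly nucleophilic molecule. The forecaster expected the 4-chlorophenyl member to have the lower barrier, and it expected a clear margin.

Energies are given in electronic energy at ωB97M-V/def2-TZVP//B3LYP-D3(BJ)/def2-SVP in the gas phase and a barrier is counted from the separated molecules, unless something else is named. The blind forecast that the 4-chlorophenyl member would have the lower barrier does not hold: the barrier in electronic energy above the separated molecules at ωB97M-V/def2-TZVP//B3LYP-D3(BJ)/def2-SVP in the gas phase for the cyanomethyl member, -3.7 kcal/mol, is lower than that for the 4-chlorophenyl member, -0.8 kcal/mol. On the size of the gap, the blind forecast of 2.5 kcal/mol for the gap by which the 4-chlorophenyl member would lie below the other, both barriers taken in electronic energy above the separated molecules at ωB97M-V/def2-TZVP//B3LYP-D3(BJ)/def2-SVP in the gas phase, came out 5.4 kcal/mol too large. Read from one member to the other, the barrier in electronic energy above the separated molecules at ωB97M-V/def2-TZVP//B3LYP-D3(BJ)/def2-SVP in the gas phase of the 4-chlorophenyl member lies 2.9 kcal/mol above that of the cyanomethyl member.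

Now the two transition states, one bond at a time. C5-C3 ends on the carbon that carries the group, and C6-C9 ends on its neighbour. By bond order is meant the Wiberg bond order in the IAO basis, by charge the IAO charge, at B3LYP-D3(BJ)/def2-SVP. Setting the members side by side, the two members are about the same in the share of its change in bond order that C6-C9 has made, the share of its change in bond order that C5-C3 has made, the charge on C6, the charge on C9 and the charge on C3, all at the transition state. Taking the two new bonds against each other, C6-C9 and C5-C3 are about equally far along at the transition state of the cyanomethyl member. As for the place along the path, the transition state is early in both members.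

One reacting atom is still open: C5, which bonds to C3. The charge on C5 at the transition state of the cyanomethyl member, -0.33 e, is more negative than that at the transition state of the 4-chlorophenyl member, -0.30 e. At the end of the step stands the product ring, and the reaction energy in electronic energy between the separate, relaxed molecules of the two sides at ωB97M-V/def2-TZVP//B3LYP-D3(BJ)/def2-SVP in the gas phase for the cyanomethyl member, -90.6 kcal/mol, is lower than that for the 4-chlorophenyl member, -87.6 kcal/mol. The final entry in these notes is that the barrier in electronic energy above the separated molecules at B3LYP-D3(BJ)/def2-SVP in the gas phase for the cyanomethyl member, -6.3 kcal/mol, is lower than that for the 4-chlorophenyl member, -4.0 kcal/mol.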